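Bonds to track in `CCOC(C)(C)[CH:2]=[O+:9][BH-:5](C)C>>CCOC(C)(C)[CH2:2][O:9][B:5](C)C`: H5-C2 has to form and B5-H5 has to break. As drawn, from left to right, this step is a hydride shift from boron to carbon in the Lewis adduct of a borane and a carbonyl compound. Reading the drawing, O9 stands between C2 and B5 in the reactant, with a double bond to C2, a formal plus charge on O9 and a formal minus charge on B5. B5 carries two methyl groups and H5. C2 carries one hydrogen of its own and the carbon that bears two methyl groups and the ethoxy group. So H5 has to pass from B5 to C2, two atoms that are both bonded to O9. In the product C2 has two hydrogens and C2-O9 drops to a single bond. B5 is left with three bonds, to its two methyl groups and to O9, and the formal charges are gone.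

The saddle point and the minima on both sides were optimised at B3LYP-D3(BJ)/def2-SVP in gas phase, and every other level in these notes is a single point on those geometries. Two things are open. How high is the barrier for passing H5 across, and how far does that number differ from level to level? And what does the reaction energy come to at each level?

Convention for these notes: barriers are counted from the reactant at its lowest located minimum; unless something else is named they are given in electronic energy, in the gas phase, at B3LYP-D3(BJ)/def2-SVP. For this step the calculation finds a barrier in electronic energy above the reactant at its lowest located minimum at B3LYP-D3(BJ)/def2-SVP in the gas phase that comes to 12.4 kcal/mol. Across the whole step there is a reaction energy in electronic energy between the reactant and the product, each at its lowest located minimum at B3LYP-D3(BJ)/def2-SVP in the gas phase that comes to -45.8 kcal/mol.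

What happens to these numbers with a change of basis set alone? On those geometries there is a barrier in electronic energy above the reactant at its lowest located minimum at B3LYP-D3(BJ)/def2-TZVP//B3LYP-D3(BJ)/def2-SVP in the gas phase that comes to 12.4 kcal/mol. For the whole step it has a reaction energy in electronic energy between the reactant and the product, each at its lowest located minimum at B3LYP-D3(BJ)/def2-TZVP//B3LYP-D3(BJ)/def2-SVP in the gas phase that comes to -44.3 kcal/mol. In electronic energy in the gas phase, the change from B3LYP-D3(BJ)/def2-SVP to B3LYP-D3(BJ)/def2-TZVP//B3LYP-D3(BJ)/def2-SVP moves the barrier, counted from the reactant at its lowest located minimum, by 0.0 kcal/mol, which counts as about the same.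

Now a different functional, on the basis set of that last entry. Here the saddle point stands at a barrier in electronic energy above the reactant at its lowest located minimum at PBE0-D3(BJ)/def2-TZVP//B3LYP-D3(BJ)/def2-SVP in the gas phase that comes to 10.5 kcal/mol. The step as a whole comes with a reaction energy in electronic energy between the reactant and the product, each at its lowest located minimum at PBE0-D3(BJ)/def2-TZVP//B3LYP-D3(BJ)/def2-SVP in the gas phase that comes to -45.8 kcal/mol. In electronic energy in the gas phase, the change from B3LYP-D3(BJ)/def2-SVP to PBE0-D3(BJ)/def2-TZVP//B3LYP-D3(BJ)/def2-SVP lowers the barrier, counted from the reactant at its lowest located minimum, by 1.9 kcal/mol.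

A third functional comes next, taken with both basis sets in turn. With the basis set of the optimisation, on the same geometries, there is a barrier in electronic energy above the reactant at its lowest located minimum at ωB97X-D/def2-SVP//B3LYP-D3(BJ)/def2-SVP in the gas phase that comes to 12.0 kcal/mol. The whole step then carries a reaction energy in electronic energy between the reactant and the product, each at its lowest located minimum at ωB97X-D/def2-SVP//B3LYP-D3(BJ)/def2-SVP in the gas phase that comes to -47.6 kcal/mol. In electronic energy in the gas phase, the change from B3LYP-D3(BJ)/def2-SVP to ωB97X-D/def2-SVP//B3LYP-D3(BJ)/def2-SVP moves the barrier, counted from the reactant at its lowest located minimum, by 0.4 kcal/mol, which counts as about the same. With the other basis set, the calculation has a barrier in electronic energy above the reactant at its lowest located minimum at ωB97X-D/def2-TZVP//B3LYP-D3(BJ)/def2-SVP in the gas phase that comes to 11.6 kcal/mol. For the whole step that entry has a reaction energy in electronic energy between the reactant and the product, each at its lowest located minimum at ωB97X-D/def2-TZVP//B3LYP-D3(BJ)/def2-SVP in the gas phase that comes to -46.0 kcal/mol. In electronic energy in the gas phase, the change from B3LYP-D3(BJ)/def2-SVP to ωB97X-D/def2-TZVP//B3LYP-D3(BJ)/def2-SVP moves the barrier, counted from the reactant at its lowest located minimum, by 0.8 kcal/mol, which counts as about the same.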